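As drawn, the two partners carry their functional groups in a clear arrangement. The dipole `[CH:5]#[N+:6][O-:7]` is the parent nitrile oxide: its carbon C5 bears one hydrogen, and N6 joins it to the terminal oxygen O7. The alkene partner `CO[C:9]1=[CH:3]CCC1=O` is a five-membered ring with its double bond between C9 and C3. C9 carries the methoxy group and is also joined directly to the ring ketone, whereas C3 bears one hydrogen and is joined to a ring methylene. Both substituents thus stand on the same alkene carbon.

Each end of the dipole can go to either alkene carbon, and this is the fork. On path 2, C5-C3 and O7-C9 form, as in `[CH:5]#[N+:6][O-:7].CO[C:9]1=[CH:3]CCC1=O>>CO[C@@:9]12C(=O)CC[C@@H:3]1[CH:5]=[N:6][O:7]2`. On path 1, C5-C9 and O7-C3 form, as in `[CH:5]#[N+:6][O-:7].CO[C:9]1=[CH:3]CCC1=O>>CO[C@:9]12C(=O)CC[C@H:3]1[O:7][N:6]=[CH:5]2`. Either way two new bonds form, C3-C9 drops to a single bond, C5-N6 drops to a double bond, and the reacting atoms close a ring of five atoms. The products differ in what C9 carries. In the product of path 2, `CO[C@:9]12[O:7][N:6]=[CH:5][C@H:3]1CCC2=O`, C9 bears two oxygens, the methoxy oxygen and O7. In the product of path 1, `CO[C@@:9]12[CH:5]=[N:6][O:7][C@@H:3]1CCC2=O`, C9 bears the methoxy oxygen and C5, and O7 sits on C3. The discussion here keeps to what two computed saddle points can show: how high each barrier stands and what each geometry looks like.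

The forecaster reasoned that the ketone would give C3 the larger coefficient in the empty orbital of the alkene. It reasoned that the methoxy group would give C3 the larger coefficient in the filled orbital as well. The forecaster argued that C3 would then pair best with C5. It thought that C5 would carry the larger share of the empty orbital of the dipole. It expected that O7 on C9 would gain some stabilisation from the methoxy oxygen beside the new bond. The forecaster judged that the carbon end would sit better on C3 and the slim oxygen end better on C9. The forecaster thought that path 1 would run against all of these tendencies at once. The forecaster expected that path 2 would have the lower barrier. It reasoned that the margin would stay limited since the parent dipole was small and the polarisation would partly cancel itself.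

The level is ωB97M-V/def2-TZVP//B3LYP-D3(BJ)/def2-SVP in the gas phase and the energies are given in electronic energy, unless something else is named; a barrier is counted from the separated molecules. Now the ordering of the two paths. The blind forecast that path 2 would have the lower barrier holds: the barrier in electronic energy above the separated molecules at ωB97M-V/def2-TZVP//B3LYP-D3(BJ)/def2-SVP in the gas phase on path 1, 18.4 kcal/mol, is higher than that on path 2, 13.3 kcal/mol. The size of the separation is the next matter: the blind forecast of 2.0 kcal/mol for the gap by which path 2 would lie below the other, both barriers taken in electronic energy above the separated molecules at ωB97M-V/def2-TZVP//B3LYP-D3(BJ)/def2-SVP in the gas phase, came out 3.1 kcal/mol too small.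

Between the two saddle points, the barrier in electronic energy above the separated molecules at ωB97M-V/def2-TZVP//B3LYP-D3(BJ)/def2-SVP in the gas phase of path 1 lies 5.1 kcal/mol above that of path 2. Path 2 is favoured over path 1, of the paths computed.

What do the two geometries look like? By bond order is meant the Wiberg bond order in the IAO basis, at B3LYP-D3(BJ)/def2-SVP. The optimised geometry places the two new contacts at 2.17 Å for C5-C3 and 2.65 Å for O7-C9 at the transition state of path 2. In terms of bond order, C5-C3 stands at 30% of its change in bond order, and O7-C9 stands at 12% of its change in bond order. C5-C3 is further along than O7-C9 at the transition state of path 2.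

The other orientation brings the dipole ends to the alkene carbons at 2.24 Å for C5-C9 and 2.17 Å for O7-C3 at the transition state of path 1. On the same measure, C5-C9 stands at 30% of its change in bond order, and O7-C3 stands at 31% of its change in bond order. At the transition state of path 1, O7-C3 and C5-C9 are about equally far along. As for the position along the path, the transition state is early in both paths.

Turning from the saddle points to the products, the reaction energy in electronic energy between the separate, relaxed molecules of the two sides at ωB97M-V/def2-TZVP//B3LYP-D3(BJ)/def2-SVP in the gas phase on path 2, -45.6 kcal/mol, is lower than that on path 1, -39.6 kcal/mol. A final comparison concerns the functional used for the geometries: the barrier in electronic energy above the separated molecules at B3LYP-D3(BJ)/def2-SVP in the gas phase on path 2, 6.1 kcal/mol, is lower than that on path 1, 13.0 kcal/mol.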